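What sits on the reacting atoms can be read straight off the drawing: `CC(=O)[N-:1]/[N+:6](C)=[N:8]/C(F)(F)F.N#CC[C:7]#[CH:4]>>CC(=O)[N:1]1[N:6](C)[N:8](C(F)(F)F)[CH:4]=[C:7]1CC#N`. The step drawn here, read from left to right, is a 1,3-dipolar cycloaddition of an azimine to an alkyne.

The azimine `CC(=O)[N-:1]/[N+:6](C)=[N:8]/C(F)(F)F` is a chain of three nitrogens. N1, at one end, carries an acetyl group and the negative formal charge. N6, in the middle, carries a methyl group and the positive formal charge, and it is double-bonded to N8. N8, at the other end, carries a trifluoromethyl group. The alkyne `[CH:4]#[C:7]CC#N` has its triple bond at the end of the carbon chain: C4 bears one hydrogen, and C7 bears a methylene group, which in turn carries a cyano group. That cyano group stands one carbon away from C7, and none of its bonds is among those that change.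

Two bonds form. N8, the nitrogen with the trifluoromethyl group, joins the terminal carbon C4 in the new bond N8-C4. N1, the nitrogen with the acetyl group, joins the substituted carbon C7 in the new bond N1-C7. N8-N6 drops to a single bond, and C4-C7 drops from a triple bond to a double bond. N1-N6 is drawn as a single bond on both sides of the arrow, and no bond breaks outright.

What is new in the product `CC(=O)[N:1]1[C:7](CC#N)=[CH:4][N:8](C(F)(F)F)[N:6]1C` is a five-membered ring of three nitrogens and two carbons, with no formal charges drawn. N1, N6 and N8 each hold three single bonds, and the ring's carbon-carbon double bond has the hydrogen on C4 and the cyanomethyl group on C7.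

On geometries from B3LYP-D3(BJ)/def2-SVP throughout: electronic energies in the gas phase, with barriers from the separated molecules. This step's barrier reads 13.0 kcal/mol at B3LYP/def2-SVP and 3.5 kcal/mol at B3LYP-D3(BJ)/def2-SVP, a move by -9.5 kcal/mol. For that change the class's median is -8.8 kcal/mol over 255 steps computed alike; eight of ten lie between -10.2 kcal/mol and -7.4 kcal/mol; this step lies inside that span. The barrier at B3LYP/def2-SVP with the class's median added came within 1.4 kcal/mol of the barrier at B3LYP-D3(BJ)/def2-SVP in eight of ten or more of these steps: allow for as much on a next step of the class. This step's own sum, 4.2 kcal/mol, misses its barrier at B3LYP-D3(BJ)/def2-SVP by 0.7 kcal/mol: within the allowance.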